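`CC[C@H:8]1[O:2][C:9](=O)[C:3]1(C)C`

The bonds at stake are C3-C9 and C8-O2 in `CC[C@H:8]1[O:2][C:9](=O)[C:3]1(C)C>>CC[CH:8]=[C:3](C)C.O=[C:9]=[O:2]`. The step drawn here, read from left to right, is a loss of carbon dioxide from a beta-lactone ([2+2] cycloreversion to an alkene). The reactant `CC[C@H:8]1[O:2][C:9](=O)[C:3]1(C)C` has a four-membered ring of C3, C8, O2 and C9. C3-C9 and C8-O2 are the two bonds that break, and they stand opposite each other in that ring. The drawing has no bond forming between atoms that were unbonded: C3-C8 and O2-C9, both single in the ring, each rise to a double bond. C9 is the carbonyl carbon, bearing a further oxygen, and with O2 it leaves as `O=C=O`. C8 carries one hydrogen and an ethyl group and is the stereocentre of the reactant; C3 carries two methyl groups and no hydrogen. The alkene `CCC=C(C)C` has no stereocentre. A solvent model enters by single points alone, on the geometries optimised in the gas phase; each barrier stands above the reactant at its lowest located minimum; every barrier here is an electronic energy at B3LYP-D3(BJ)/def2-SVP. For this step the calculation gives a barrier of 35.7 kcal/mol in the gas phase and of 32.7 kcal/mol in a conductor-like polarizable continuum model of acetonitrile, a shift of -3.0 kcal/mol with the change of medium. With 172 steps of this class counted, the median of the shifts is -4.1 kcal/mol, and -6.8 kcal/mol to -0.6 kcal/mol is the span of eight in ten; this step, itself counted, lies within that span. With a further step of the class in view, take 4.1 kcal/mol off the value in the gas phase, and the result estimates that step's barrier in the conductor-like model of acetonitrile, plus or minus 3.5 kcal/mol (so far does the span reach from its median); such a margin leaves the continuum model's own error aside; with 3.5 kcal/mol of margin on 4.1 kcal/mol, eight cases of ten share the sign of the shift, while its size runs from -6.8 kcal/mol to -0.6 kcal/mol. Taking this step as the case, 35.7 kcal/mol less 4.1 kcal/mol is 31.6 kcal/mol, while the conductor-like model of acetonitrile gives 32.7 kcal/mol, so that 1.1 kcal/mol lies between the two, inside the margin; without the 4.1 kcal/mol of the rule the gap is 3.0 kcal/mol.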